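`COC(OC)[C:2]1=[CH:1][C@@H:4]([SiH3:9])[CH:5]=[CH:3]1`

Look first at the structure as drawn. The ring has five atoms. C4 carries the silyl group and one hydrogen, and its ring neighbours are C1 and C5. The dimethoxymethyl group stands on C2, two ring bonds away from C4. Here is the step: `COC(OC)[C:2]1=[CH:1][C@@H:4]([SiH3:9])[CH:5]=[CH:3]1>>COC(OC)[C:2]1=[CH:3][C@H:5]([SiH3:9])[CH:4]=[CH:1]1`. As drawn, from left to right, this step is a [1,5]-sigmatropic shift of a silyl group around a cyclopentadiene ring. Read the change off the drawing: the Si9-C4 bond breaks and the Si9-C5 bond forms. C4-C1 and C3-C2 each rise to a double bond, while C5-C3 and C2-C1 each drop to a single bond.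

What should this cost? The forecaster pictured silicon bridging C4 and C5 through its large diffuse valence orbitals. It reasoned that this bonding to both carbons should keep the barrier below that of a carbon migrant. It expected a height characteristic of silyl migration on this ring.

And what of the two ends? The forecaster reasoned that C2 would occupy an equivalent ring position before and after. It judged the dimethoxymethyl group a weak perturbation that would neither donate nor withdraw strongly. Both sides should therefore lie level in energy. Any small gap should come from how the side chain settles.

So how high is the climb? Barriers are counted from the reactant at its lowest located minimum; unless something else is named they are given in electronic energy, in the gas phase, at ωB97M-V/def2-TZVP//B3LYP-D3(BJ)/def2-SVP. The calculation finds a 12.2 kcal/mol barrier in electronic energy above the reactant at its lowest located minimum at ωB97M-V/def2-TZVP//B3LYP-D3(BJ)/def2-SVP in the gas phase. For the height of the saddle point, the blind forecast of 15.0 kcal/mol for the barrier in electronic energy above the reactant at its lowest located minimum at ωB97M-V/def2-TZVP//B3LYP-D3(BJ)/def2-SVP in the gas phase came out 2.8 kcal/mol too high.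

Now you change the kind of energy, one step at a time. Next comes a 12.0 kcal/mol barrier in electronic energy with zero-point energy above the reactant at its lowest located minimum at ωB97M-V/def2-TZVP//B3LYP-D3(BJ)/def2-SVP in the gas phase. After that you reach an 11.6 kcal/mol barrier in enthalpy above the reactant at its lowest located minimum at ωB97M-V/def2-TZVP//B3LYP-D3(BJ)/def2-SVP in the gas phase. The harmonic treatment then yields a 12.8 kcal/mol barrier in free energy (harmonic, 1 atm) above the reactant at its lowest located minimum at ωB97M-V/def2-TZVP//B3LYP-D3(BJ)/def2-SVP in the gas phase.

What are low modes after Grimme? Each vibration's entropy is placed between that of a harmonic oscillator and that of a free rotor, the softer the vibration the closer to the rotor, while zero-point energy and enthalpy stay harmonic. That treatment yields a 12.6 kcal/mol barrier in free energy (low modes after Grimme, 1 atm) above the reactant at its lowest located minimum at ωB97M-V/def2-TZVP//B3LYP-D3(BJ)/def2-SVP in the gas phase. And the standard state? You find a 12.8 kcal/mol barrier in free energy (harmonic, 1 M) above the reactant at its lowest located minimum at ωB97M-V/def2-TZVP//B3LYP-D3(BJ)/def2-SVP in the gas phase, and beside it a 12.6 kcal/mol barrier in free energy (low modes after Grimme, 1 M) above the reactant at its lowest located minimum at ωB97M-V/def2-TZVP//B3LYP-D3(BJ)/def2-SVP in the gas phase.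

Now keep the geometries and change the level. The barrier in electronic energy above the reactant at its lowest located minimum in the gas phase, always with the saddle point and the minima on both sides as optimised at B3LYP-D3(BJ)/def2-SVP, comes to 13.7 kcal/mol at B3LYP-D3(BJ)/def2-SVP, 14.1 kcal/mol at B3LYP/6-31G(d), 11.7 kcal/mol at M06-2X/6-31G(d), 10.7 kcal/mol at PBE0-D3(BJ)/def2-TZVP and 12.2 kcal/mol at ωB97M-V/def2-TZVP. Take the shifts in turn. First, set against B3LYP-D3(BJ)/def2-SVP, B3LYP/6-31G(d)//B3LYP-D3(BJ)/def2-SVP moves the barrier, counted from the reactant at its lowest located minimum, by 0.4 kcal/mol, which counts as about the same, both in electronic energy in the gas phase. Next, set against B3LYP-D3(BJ)/def2-SVP, M06-2X/6-31G(d)//B3LYP-D3(BJ)/def2-SVP lowers the barrier, counted from the reactant at its lowest located minimum, by 2.0 kcal/mol, both in electronic energy in the gas phase. Then, set against B3LYP-D3(BJ)/def2-SVP, PBE0-D3(BJ)/def2-TZVP//B3LYP-D3(BJ)/def2-SVP lowers the barrier, counted from the reactant at its lowest located minimum, by 3.0 kcal/mol, both in electronic energy in the gas phase.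

Where does the step lead? The path ends with a reaction energy in electronic energy between the minima at the two ends of the path at B3LYP-D3(BJ)/def2-SVP in the gas phase that comes to -0.9 kcal/mol. Its companion is a reaction energy in electronic energy between the minima at the two ends of the path at ωB97M-V/def2-TZVP//B3LYP-D3(BJ)/def2-SVP in the gas phase that comes to -1.1 kcal/mol. The calculation also has a reaction energy in electronic energy between the separate, relaxed molecules of the two sides at ωB97M-V/def2-TZVP//B3LYP-D3(BJ)/def2-SVP in the gas phase that comes to -1.1 kcal/mol. On the balance between the two sides, the blind forecast of 0.0 kcal/mol for the reaction energy in electronic energy between the separate, relaxed molecules of the two sides at ωB97M-V/def2-TZVP//B3LYP-D3(BJ)/def2-SVP in the gas phase came out 1.1 kcal/mol too high, which counts as a hit.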